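Consider the ring opening `C[C@H:5]1[CH2:4][C@@:6]2(N)O[C@@:9]21C>>C/[CH:5]=[C:9](\C)O[C:6](N)=[CH2:4]`, in which the bicyclic amine `C[C@H]1C[C@@]2(N)O[C@]12C` gives the open-chain ether `C=C(N)O/C(C)=C/C`. How high is the barrier, and how long are the two breaking carbon-carbon bonds at the transition state? For the convention, energies are given in electronic energy at B3LYP-D3/TZVP in the gas phase, unless something else is named, and a barrier is counted from the reactant as the data set optimised it on its own. The energies are the RGD1 data set's own, at B3LYP-D3/TZVP; the set assigned the saddle point to this reaction with a trained classifier and reports no path followed from it at a DFT level; bond orders and charges are ours, at B3LYP-D3(BJ)/def2-SVP on the data set's geometries. The data set lists this step in the opposite direction: the side told here as the reactant is the one that it lists as the product, and the barrier told here is counted from the data set's own energies of the saddle point and of that side.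

The solution begins with the drawn structures. In the reactant, C5, C4, C6 and C9 make up a four-membered carbon ring. An oxygen atom bridges C6 and C9, so these two carbons belong to a three-membered ring as well. C6 carries the amino group, C9 carries a methyl group, C5 carries the other methyl group, and C4 is a methylene carbon. In the product the oxygen atom remains bonded to both C6 and C9, but no ring is left. C6-C9 breaks, and C5-C4 breaks. C6-C4 rises to a double bond, and C9-C5 rises to a double bond. The four reacting atoms form a ring of four at the transition state, and the product side is one molecule, a chain in which the oxygen atom joins two alkene units.

The questions to settle are how stretched each breaking bond is at the saddle point, and what the opening costs. The forecaster reasoned that C6-C9 belongs to both small rings and joins the two carbons that bear heteroatoms. It reasoned that stretching this bond would build positive character, which the amino group and the oxygen lone pairs should stabilise. C6-C9 was therefore expected to be the more stretched of the two bonds at the transition state. C5-C4 was pictured by the forecaster as an ordinary ring bond, and it should be stretched to a smaller extent. On the energy, the forecaster argued that opening two small rings at once should release much energy. The barrier was therefore expected to stay moderate, although two sigma bonds would have to break in a constrained geometry.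

For the geometry, the calculation gives 2.34 Å for C6-C9 and 1.98 Å for C5-C4 at the transition state. On the bond shared by the two rings: the forecast of 2.20 Å for C6-C9 came out 0.14 Å too short, which counts as a hit. On the other ring bond: the forecast of 2.00 Å for C5-C4 came out 0.02 Å too long, which counts as a hit.

The lengths can be set beside the electronic picture; by bond order is meant the Wiberg bond order in the IAO basis, by charge the IAO charge, at B3LYP-D3(BJ)/def2-SVP on the data set's geometries. The calculation finds C6-C9 with a bond order of 0.15 at the transition state and C5-C4 with a bond order of 0.55. On how far each has changed: C6-C9 has made 75% of its change in bond order, and C5-C4 has made 46% of its change in bond order. The two other bonds of the four-membered ring appear as C6-C4 with a bond order of 1.37 and C9-C5 with a bond order of 1.28. The question of positive character at the heteroatom-bearing carbons is one of charges, and the calculation gives C6 with a charge of 0.02 e and C9 with a charge of 0.32 e. The two remaining ring carbons appear as C4 with a charge of -0.24 e and C5 with a charge of -0.22 e.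

Next comes the energy of the opening. The calculation gives a 54.6 kcal/mol barrier in electronic energy at B3LYP-D3/TZVP in the gas phase (above the reactant as the data set optimised it on its own). On the height of the barrier: the blind forecast of 27.0 kcal/mol for the barrier in electronic energy at B3LYP-D3/TZVP in the gas phase (above the reactant as the data set optimised it on its own) came out 27.6 kcal/mol too low. For the balance between the two sides the calculation gives a reaction energy in electronic energy at B3LYP-D3/TZVP in the gas phase (between the molecules of the two sides, each as the data set optimised it on its own) that comes to -14.8 kcal/mol. Closing the two rings again from the open ether meets a reverse barrier of 69.4 kcal/mol in electronic energy at B3LYP-D3/TZVP in the gas phase (above the product as the data set optimised it on its own).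

Answer: a barrier of 54.6 kcal/mol in electronic energy at B3LYP-D3/TZVP in the gas phase (above the reactant as the data set optimised it on its own); C6-C9 at 2.34 Å and C5-C4 at 1.98 Å at the transition state.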